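`C[Si:7](C)(C)[C:3](c1cccc(C#N)c1)=[O:5]>>C[Si:7](C)(C)[O:5][C:3]c1cccc(C#N)c1`

`C[Si:7](C)(C)[C:3](C1CCCC1)=[O:5]>>C[Si:7](C)(C)[O:5][C:3]C1CCCC1`

Each of the two reactions drawn here, read from left to right, is a 1,2-shift of silicon from carbon to oxygen in an acylsilane.

The reacting core is the same in the 3-cyanophenyl member and the cyclopentyl member: a carbonyl carbon, C3, carries a double bond to O5 and a single bond to Si7. Si7 bears three methyl groups, and these stay in place on both sides of the arrow. Each reactant is an acylsilane of this kind, with one further substituent completing the carbonyl carbon. The bond changes are shared as well. Si7-O5 forms and Si7-C3 breaks in the same step, and C3-O5 drops to a single bond. The one group changed from member to member is the substituent on C3. In the 3-cyanophenyl member it is a benzene ring with a cyano group meta to the point of attachment; in the cyclopentyl member it is a saturated ring of five carbons, joined through one of them. Either substituent is bonded directly to C3, the atom that loses its bond to silicon, and its own bond to C3 is unchanged as drawn. Each product is a siloxycarbene: C3 is drawn with two bonds, one to O5 and one to the substituent, and O5 now joins C3 to Si7.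

Both kinds of energy rest on the geometries computed at B3LYP-D3(BJ)/def2-SVP, and the harmonic frequencies are computed there too; every barrier below is computed at B3LYP-D3(BJ)/def2-SVP in the gas phase; no lower barrier is named where the two lie within 1.0 kcal/mol; either member's barrier starts from the reactant at its lowest located minimum; zero-point-corrected means that the zero-point energy of the harmonic vibrations is added to the electronic energy.

In electronic energy the calculation gives 36.2 kcal/mol for the 3-cyanophenyl member and 37.4 kcal/mol for the cyclopentyl member; the 3-cyanophenyl member's is the lower by 1.2 kcal/mol.

For the 3-cyanophenyl member the barrier in the zero-point-corrected energy is 35.1 kcal/mol, for the cyclopentyl member it is 36.2 kcal/mol; the 3-cyanophenyl member's is the lower by 1.1 kcal/mol.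

Going from electronic energy to the zero-point-corrected energy, the barrier of the 3-cyanophenyl member moves by -1.1 kcal/mol, that of the cyclopentyl member by -1.2 kcal/mol; with its sign, as the cyclopentyl member's barrier less the 3-cyanophenyl member's, the gap reads +1.2 kcal/mol and then +1.1 kcal/mol: a move of 0.1 kcal/mol.

Over 98 counted pairs, made of 80 reactions of this class, the median size of a barrier's move is 1.0 kcal/mol, that of a gap's move 0.1 kcal/mol; 0.2 kcal/mol or less is the move of eight gaps in ten; of the 60 pairs whose gap is called in electronic energy, the order in the zero-point-corrected energy is the same in 59, the reverse in none and too close to call in 1; this pair is among those counted.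

If a further pair of this class is in question, the gap in the zero-point-corrected energy is estimated as the gap in electronic energy, plus or minus 0.2 kcal/mol in eight cases of ten; a barrier by itself moves by 1.0 kcal/mol in the median, at least twice as far as a gap (0.1 kcal/mol); these numbers leave aside how near the harmonic treatment comes to the truth.

Worked on this pair: a move of 0.1 kcal/mol, within the allowance of 0.2 kcal/mol; the 3-cyanophenyl member has the lower barrier in electronic energy and in the zero-point-corrected energy alike: the order holds.

How often such an estimate holds was counted on some computed cases of the class; for further cases it may hold less often.

Outside that comparison, on the same geometries, the more reliable ωB97M-V/def2-TZVP gives electronic barriers of 29.5 kcal/mol for the 3-cyanophenyl member and 30.0 kcal/mol for the cyclopentyl member.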